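Notes for later: one saddle point, many barriers. Read the drawing first: `CC[C:8]([CH:9]=[CH2:4])=[CH2:5].C[C:3]([N+](=O)[O-])=[CH2:7]>>CC[C:8]1=[CH:9][CH2:4][C@@:3](C)([N+](=O)[O-])[CH2:7][CH2:5]1`. C3 carries a methyl group and a nitro group, and its neighbour C7 is a bare methylene end. On the other molecule C8 carries the ethyl group, C5 is the methylene end next to it, and C9 links C8 to the methylene end C4.

The step drawn here, read from left to right, is a Diels-Alder reaction.

C4-C3 and C5-C7 form, and a six-membered ring closes. C9-C8 rises to a double bond; C4-C9, C8-C5 and C3-C7 each drop to a single bond. The path here is the exo one, with six reacting atoms in the ring of the transition state.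

The forecaster reasoned that the nitro group would lower the empty orbital of its molecule and that the ethyl group would raise the filled orbital of the diene. The barrier should then sit below that of an unactivated diene with ethylene. The forecaster expected the quaternary carbon at C3 to cost something on top. The forecaster reasoned that two pi bonds would become two sigma bonds and that the step would release energy, minus a cost for the quaternary carbon.

Now for the height: here the level is ωB97M-V/def2-TZVP//B3LYP-D3(BJ)/def2-SVP in the gas phase, energies are told in electronic energy and a barrier is measured from the separated molecules, save where something else is named. The step faces a barrier that comes to 17.3 kcal/mol in electronic energy above the separated molecules at ωB97M-V/def2-TZVP//B3LYP-D3(BJ)/def2-SVP in the gas phase. The blind forecast of 17.0 kcal/mol for the barrier in electronic energy above the separated molecules at ωB97M-V/def2-TZVP//B3LYP-D3(BJ)/def2-SVP in the gas phase was 0.3 kcal/mol too low, which counts as a hit.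

Zero-point energy is the vibrational energy that a molecule keeps even in its lowest vibrational state. With that term in place the step faces a barrier that comes to 19.0 kcal/mol in electronic energy with zero-point energy above the separated molecules at ωB97M-V/def2-TZVP//B3LYP-D3(BJ)/def2-SVP in the gas phase. Enthalpy comes next, with a barrier that comes to 18.3 kcal/mol in enthalpy above the separated molecules at ωB97M-V/def2-TZVP//B3LYP-D3(BJ)/def2-SVP in the gas phase. The next stop is free energy, at a barrier that comes to 32.1 kcal/mol in free energy (harmonic, 1 atm) above the separated molecules at ωB97M-V/def2-TZVP//B3LYP-D3(BJ)/def2-SVP in the gas phase. Treating the low modes after Grimme gives a barrier that comes to 32.6 kcal/mol in free energy (low modes after Grimme, 1 atm) above the separated molecules at ωB97M-V/def2-TZVP//B3LYP-D3(BJ)/def2-SVP in the gas phase. The other standard state brings a barrier that comes to 30.2 kcal/mol in free energy (harmonic, 1 M) above the separated molecules at ωB97M-V/def2-TZVP//B3LYP-D3(BJ)/def2-SVP in the gas phase. That standard state with the Grimme treatment brings a barrier that comes to 30.7 kcal/mol in free energy (low modes after Grimme, 1 M) above the separated molecules at ωB97M-V/def2-TZVP//B3LYP-D3(BJ)/def2-SVP in the gas phase.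

So far every count starts at the separated molecules. The two partners also form a complex, and that minimum is a starting point of its own. From there the saddle point stands at a barrier that comes to 19.5 kcal/mol in electronic energy above the complex of the two partners at ωB97M-V/def2-TZVP//B3LYP-D3(BJ)/def2-SVP in the gas phase. In free energy the same count has a barrier that comes to 23.4 kcal/mol in free energy (harmonic, 1 atm) above the complex of the two partners at ωB97M-V/def2-TZVP//B3LYP-D3(BJ)/def2-SVP in the gas phase. Counted from the complex of the two partners the barrier in electronic energy at B3LYP-D3(BJ)/def2-SVP in the gas phase is 3.9 kcal/mol higher than counted from the separated molecules. One caution: in a basis of this size each partner borrows the other's basis functions once the two are close, which lowers the complex and the transition state by a few kcal/mol against the separated molecules (basis-set superposition).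

Now, where the step leads. The path has a -43.7 kcal/mol reaction energy in electronic energy between the minima at the two ends of the path at ωB97M-V/def2-TZVP//B3LYP-D3(BJ)/def2-SVP in the gas phase. The same minima have a -41.0 kcal/mol reaction energy in electronic energy between the minima at the two ends of the path at B3LYP-D3(BJ)/def2-SVP in the gas phase. The step has a -50.6 kcal/mol reaction energy in electronic energy between the separate, relaxed molecules of the two sides at ωB97M-V/def2-TZVP//B3LYP-D3(BJ)/def2-SVP in the gas phase. The blind forecast of -40.0 kcal/mol for the reaction energy in electronic energy between the separate, relaxed molecules of the two sides at ωB97M-V/def2-TZVP//B3LYP-D3(BJ)/def2-SVP in the gas phase was 10.6 kcal/mol too high.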